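Take the step as drawn, `[CH:7]#[N+:9][NH-:5].CN(C)[CH:3]=[CH2:8]>>CN(C)[C@@H:3]1[CH:7]=[N:9][NH:5][CH2:8]1`: C3 carries a dimethylamino group and one hydrogen, C8 at the other end of its double bond is a methylene end, and C7 and N5 each carry one hydrogen. As drawn, from left to right, this step is a 1,3-dipolar cycloaddition of a nitrile imine to an alkene. The nitrile imine `[CH:7]#[N+:9][NH-:5]` is a chain of three atoms in the order C7, N9, N5, with a triple bond from C7 to N9, a positive formal charge on N9 and a negative one on N5. The alkene `[CH2:8]=[CH:3]N(C)C` has the amine nitrogen bonded straight to C3. The product `CN(C)[C@@H:3]1[CH:7]=[N:9][NH:5][CH2:8]1` is one neutral molecule, a ring of five atoms running C3, C7, N9, N5, C8. C7-C3 and N5-C8 are the two new bonds, and the drawing shows no bond gone. C7-N9 drops to a double bond, and C3-C8 drops to a single bond. C3 is a stereocentre in the product, drawn with one configuration. The two levels differ in how the energy is computed, not in the structures: the geometries are those of B3LYP-D3(BJ)/def2-SVP; reaction energies are differences between the separate, relaxed molecules of the two sides; electronic energies in the gas phase are used throughout. The reaction energy of this step is -58.3 kcal/mol at M06-2X/def2-TZVP, -61.3 kcal/mol at ωB97M-V/def2-TZVP: a shift of -3.0 kcal/mol. In this class, with 323 steps counted, the shift has a median of -3.4 kcal/mol, eight of ten from -4.1 kcal/mol to -2.9 kcal/mol; among those counted, this step lies inside that span. With a further step of this class in hand, take 3.4 kcal/mol off the value at M06-2X/def2-TZVP, and the result estimates that step's reaction energy at ωB97M-V/def2-TZVP, give or take 0.7 kcal/mol, as far as that span reaches from the median; it is the shift's spread that the margin measures: how near either level comes to the true value is another matter. This step by the rule: -58.3 kcal/mol less 3.4 kcal/mol comes to -61.7 kcal/mol, against -61.3 kcal/mol at ωB97M-V/def2-TZVP; the two values lie 0.4 kcal/mol apart, inside the margin.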